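A: The step on the bench today is this one: `[Pd:1]<-1([c:4]2c(O)ccc(CCCCCC(=O)N3CCOC3=O)c2)(<-[CH:3](=[CH2:5]1)C(=O)OC)(<-[P:2](C)(C)C)[Br:6]>>[Pd:1]<-12(<-[c:4]3([CH2:5][C@@H:3]2C(OC)=O)[cH]1c(ccc3O)CCCCCC(=O)N1CCOC1=O)(<-[P:2](C)(C)C)[Br:6]`

B: As drawn, C4-C5 forms, Pd1-C5 breaks and Pd1-C4 loosens. The step is the shift of an aryl carbon from palladium to a bound alkene.

A: Which method gave us these structures?

B: Behind the structures and energies stands the neural network potential OrbMol v2.

A: What sits on the metal?

B: At the start Pd1 bears trimethylphosphine and bromide, beside the aryl ring, held through C4, and the alkene, held through C3 and C5. The ester hangs on C3, a hydroxyl group sits on the ring carbon bonded to C4, and a long chain on the same ring ends in an imide, an N-acyl oxazolidinone. On Pd1, C4 lies opposite Br6 at the start and C3 opposite P2 at the end, and no rearranged form was examined. At the start the alkene already lies in the plane of the other ligands, and the cost of turning it from an upright form is not counted. At the end the ring that moved is held side-on by Pd1, through C4 and a neighbouring carbon, drawn as two arrows.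

A: This is one step of the cycle, from a complex treated as already formed. What did the forecaster make of all this?

B: The forecaster saw the structures, the type of step, the method and a remark on the start, and no number. The forecaster read the arrangement on Pd1 as ready to react and saw little reorganisation ahead of the saddle. The forecaster took the aryl to go to the unsubstituted end, C5, leaving the metal on C3 next to the ester. The forecaster reasoned that an electron-poor alkene offered a low acceptor orbital to the migrating aryl and that the strongly donating phosphine loosened the hold on the alkene, and it judged that both pointed to an easier step than for a simple olefin. However, the neutral complex and the donating bromide kept the metal less electrophilic than a cationic analogue, and the metal-aryl bond started strong, which left a moderate barrier in the forecaster's view. The forecaster judged that the hydroxyl group counted for little and that the distant imide chain stood aside. The forecaster also judged the trade of a carbon-carbon pi bond and a metal-aryl bond for a carbon-carbon sigma bond and a metal-alkyl bond clearly downhill, with the side-on ring recovering only part of the lost hold. The forecaster pictured a somewhat early saddle, in which the aryl pivoted while staying bonded to Pd1.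

A: What did the calculation find for the geometry?

B: C4-C5 moves from 2.69 Å through 1.92 Å at the top of the barrier to 1.52 Å. C3-C5 goes from 1.35 Å through 1.43 Å at the top of the barrier to 1.52 Å. Pd1-C4 is 2.03 Å in the starting form and 2.11 Å at the top of the barrier. Pd1-C5 measures 2.36 Å at the top of the barrier, against 2.35 Å in the starting form and 2.65 Å in the final form. Pd1-C3 moves from 2.11 Å at the top of the barrier to 2.06 Å in the final form. The angle C4-Pd1-C3 passes from 109° in the starting form to 87° at the top of the barrier. Pd1-P2 passes from 2.25 Å in the starting form to 2.31 Å at the top of the barrier and to 2.39 Å in the final form. Pd1-Br6 measures 2.47 Å at the top of the barrier, against 2.54 Å in the starting form and 2.46 Å in the final form.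

A: And the energies?

B: OrbMol v2 aims to copy ωB97M-V/def2-TZVPD, and a small network trained at that level on similar steps corrected the electronic energies.

A: Take me through them.

B: Energies are gas-phase electronic energy, measured from the starting form. The path passes through a saddle point 14.9 kcal/mol above the start. One starting conformer underlies the barrier. The second minimum sits 2.4 kcal/mol below the first, and the profile carries a return barrier of 17.3 kcal/mol.

A: How did the forecast fare?

B: On the barrier the forecaster named 15.0 kcal/mol, which is 0.1 kcal/mol too high. The guess of -14.0 kcal/mol for end minus start lay 11.6 kcal/mol too low. On C4-C5 in the transition structure the forecaster said 2.06 Å, which is 0.14 Å too long. On Pd1-C4 at the transition state the forecaster offered 2.09 Å, which is 0.02 Å too short.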